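`O=C(C(F)(F)F)[C:2]1=[CH:3][C:7](=[O:10])[C:1](=[O:8])[O:9]1`

Notes to self, reading the drawing: C2 carries a trifluoroacetyl group and sits right next to the ring oxygen O9, and its neighbour C3 carries one hydrogen; the reaction as drawn is `O=C(C(F)(F)F)[C:2]1=[CH:3][C:7](=[O:10])[C:1](=[O:8])[O:9]1>>O=C(C(F)(F)F)[C:2]([CH:3]=[C:7]=[O:10])=[O:9].[C-:1]#[O+:8]`. The step drawn here, read from left to right, is a loss of carbon monoxide from a furan-2,3-dione to an alpha-oxoketene.

Start with the reactant. Its ring has five atoms: C2, C3, C7, C1 and O9. C2 is double-bonded to C3 and singly bonded to O9 and to the carbonyl carbon of the trifluoroacetyl group. C3 links C2 to C7. C7 is a ketone carbon carrying O10. C1 is a carbonyl carbon carrying O8, bonded to C7 on one side and to O9 on the other. The ring ester runs through O9 and C1, and its carbonyl carbon is directly bonded to the ketone carbon C7.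

Now the changes. Two bonds break, O9-C1 and C1-C7, both of them ring bonds and both at C1. C1 comes out of the ring with O8 still on it, and the ring is gone. In carbon monoxide, C1-O8 is drawn as a triple bond, with a formal negative charge on C1 and a formal positive charge on O8. O9-C2 rises to a double bond. C3-C2 drops to a single bond. C7-C3 rises to a double bond. O10 is drawn double-bonded to C7 on both sides of the arrow. The trifluoromethyl group and its carbonyl are drawn the same on both sides too.

What is new in the open-chain product: C2 is now a ketone carbon directly bonded to the trifluoroacetyl carbonyl, and C7 is the end carbon of a ketene, with C3 and its hydrogen between C2 and C7.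

Barriers from the reactant at its lowest located minimum, in electronic energy, in the gas phase, on geometries optimised at B3LYP-D3(BJ)/def2-SVP. Between B3LYP/def2-SVP and B3LYP-D3(BJ)/def2-SVP this step's barrier moves by -0.1 kcal/mol: from 23.7 kcal/mol to 23.6 kcal/mol. Among the 219 steps of its class computed alike the median move is -0.5 kcal/mol; between -1.0 kcal/mol and -0.2 kcal/mol lie eight of ten: this step lies over the upper end of that span. Between B3LYP/def2-SVP and B3LYP-D3(BJ)/def2-SVP the class's median move is small, -0.5 kcal/mol: on a next step of this class computed alike it is the allowance that counts: 0.5 kcal/mol around the barrier at B3LYP/def2-SVP with the median added, as in eight of ten or more of these steps. For this step too the sum came within the allowance: 23.2 kcal/mol, 0.4 kcal/mol from its barrier at B3LYP-D3(BJ)/def2-SVP.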